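What can a sceptic be sure of before any energy appears? Only the drawing: `CC(=O)[CH:8]=[N+:6]=[N-:4].CCC(=O)/[CH:3]=[CH:9]/C>>CCC(=O)[C@@H:3]1[N:4]=[N:6][C@H:8](C(C)=O)[C@H:9]1C`. C8 carries an acetyl group and one hydrogen, and it is bonded to N6, the central nitrogen, with N4 at the end of the chain. In the other molecule, C3 carries a propanoyl group and C9 carries a methyl group, and each of these two atoms has one hydrogen. As drawn, from left to right, this step is a 1,3-dipolar cycloaddition of a diazo compound to an alkene. C8-C9 is a new bond, and so is N4-C3. C8-N6 drops to a single bond, and C9-C3 drops to a single bond. The product holds a ring of five atoms: C3, N4, N6, C8 and C9. The acetyl, propanoyl and methyl groups stay on C8, C3 and C9.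

That is all the structures can tell. What still has to be known? How high is the saddle point, what separates the two sides in energy, and how far does each figure differ from level to level? The saddle point, where the reacting atoms form a ring of five atoms, and the minima on both sides were optimised at B3LYP-D3(BJ)/def2-SVP in the gas phase. Every other level here is a single point on those geometries. Unless the sentence names something else, read every energy as electronic energy at B3LYP-D3(BJ)/def2-SVP in the gas phase and every barrier as measured from the separated molecules.

How high is the saddle point, then? The calculation gives a barrier of 8.2 kcal/mol above the separated molecules, in electronic energy at B3LYP-D3(BJ)/def2-SVP in the gas phase. And the two sides of the step? They stand apart by a reaction energy that comes to -23.4 kcal/mol between the separate, relaxed molecules of the two sides, in electronic energy at B3LYP-D3(BJ)/def2-SVP in the gas phase.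

Can a single level be trusted on its word? Take B3LYP-D3(BJ)/def2-TZVP next, which differs from the geometry's own level in its basis set. For this saddle point it yields a barrier of 12.2 kcal/mol above the separated molecules, in electronic energy at B3LYP-D3(BJ)/def2-TZVP//B3LYP-D3(BJ)/def2-SVP in the gas phase. The two sides come with a reaction energy that comes to -17.6 kcal/mol between the separate, relaxed molecules of the two sides, in electronic energy at B3LYP-D3(BJ)/def2-TZVP//B3LYP-D3(BJ)/def2-SVP in the gas phase. What is the shift? In electronic energy in the gas phase, the change from B3LYP-D3(BJ)/def2-SVP to B3LYP-D3(BJ)/def2-TZVP//B3LYP-D3(BJ)/def2-SVP raises the barrier, counted from the separated molecules, by 4.0 kcal/mol.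

What of B3LYP/def2-SVP? The step here has a barrier of 17.8 kcal/mol above the separated molecules, in electronic energy at B3LYP/def2-SVP//B3LYP-D3(BJ)/def2-SVP in the gas phase. For the two sides, the calculation has a reaction energy that comes to -15.9 kcal/mol between the separate, relaxed molecules of the two sides, in electronic energy at B3LYP/def2-SVP//B3LYP-D3(BJ)/def2-SVP in the gas phase. The shift has to be stated too: in electronic energy in the gas phase, the change from B3LYP-D3(BJ)/def2-SVP to B3LYP/def2-SVP//B3LYP-D3(BJ)/def2-SVP raises the barrier, counted from the separated molecules, by 9.6 kcal/mol.

And B3LYP/6-31G(d)? Computed, the saddle point stands at a barrier of 16.9 kcal/mol above the separated molecules, in electronic energy at B3LYP/6-31G(d)//B3LYP-D3(BJ)/def2-SVP in the gas phase. Its two sides show a reaction energy that comes to -18.0 kcal/mol between the separate, relaxed molecules of the two sides, in electronic energy at B3LYP/6-31G(d)//B3LYP-D3(BJ)/def2-SVP in the gas phase. Again the shift needs checking: in electronic energy in the gas phase, the change from B3LYP-D3(BJ)/def2-SVP to B3LYP/6-31G(d)//B3LYP-D3(BJ)/def2-SVP raises the barrier, counted from the separated molecules, by 8.7 kcal/mol.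

Two levels remain, and ωB97X-D/def2-SVP comes next. It assigns the step a barrier of 10.8 kcal/mol above the separated molecules, in electronic energy at ωB97X-D/def2-SVP//B3LYP-D3(BJ)/def2-SVP in the gas phase. The two sides carry a reaction energy that comes to -31.5 kcal/mol between the separate, relaxed molecules of the two sides, in electronic energy at ωB97X-D/def2-SVP//B3LYP-D3(BJ)/def2-SVP in the gas phase. How large is this shift? In electronic energy in the gas phase, the change from B3LYP-D3(BJ)/def2-SVP to ωB97X-D/def2-SVP//B3LYP-D3(BJ)/def2-SVP raises the barrier, counted from the separated molecules, by 2.6 kcal/mol.

What remains to ask of ωB97X-D/def2-TZVP? The same three quantities. Its calculation yields a barrier of 14.9 kcal/mol above the separated molecules, in electronic energy at ωB97X-D/def2-TZVP//B3LYP-D3(BJ)/def2-SVP in the gas phase. Between the two sides stands a reaction energy that comes to -26.2 kcal/mol between the separate, relaxed molecules of the two sides, in electronic energy at ωB97X-D/def2-TZVP//B3LYP-D3(BJ)/def2-SVP in the gas phase. The shift closes the account: in electronic energy in the gas phase, the change from B3LYP-D3(BJ)/def2-SVP to ωB97X-D/def2-TZVP//B3LYP-D3(BJ)/def2-SVP raises the barrier, counted from the separated molecules, by 6.7 kcal/mol.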